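A forecaster working blind could see the structures, the bonds that change, the level and the medium, and it could see no number of the calculation: no energy, no length, no bond order. The reaction as drawn is `[BH3-:7][NH3+:9].FC(F)[C:3](c1ccccc1Cl)=[O:6]>>[BH2:7][NH2:9].FC(F)[C@H:3](c1ccccc1Cl)[OH:6]`. The step drawn here, read from left to right, is a transfer of two hydrogens from an amine borane to a carbonyl group. Partner A is `[BH3-:7][NH3+:9]`, which bears H7, B7, H9 and N9, and partner B is `[O:6]=[C:3](c1ccccc1Cl)C(F)F`, which bears C3 and O6.

In partner A, B7 and N9 are bonded to each other and each bears three hydrogens; H7 is one of those on B7, and H9 is one of those on N9. B7 carries the formal negative charge and N9 the formal positive charge. In partner B, C3 is double-bonded to O6 and also bears a difluoromethyl group and an ortho-chlorophenyl ring. The drawing names four bonds: H7-C3 and H9-O6 form, while H9-N9 and B7-H7 break. C3-O6 drops to a single bond.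

The forecaster pictured H7 moving to C3 as a hydride and H9 moving to O6 as a proton within one event. It reasoned that negative charge arriving on O6 would be stabilized by the approaching H9, so that neither transfer would pay the full cost of a charged intermediate. It reasoned that B7 would part with H7 more readily than N9 would part with H9. The difluoromethyl group was expected to make C3 markedly more electrophilic. The ortho-chlorophenyl ring was thought to offer the carbonyl group little donation of electrons. The forecaster concluded that the barrier should lie somewhat below that of a simple aryl methyl ketone. It also expected a definite stretch of B7-H7 beyond its normal length and a partly formed H9-O6. The transition state as a whole should sit midway between reactants and products, neither clearly early nor clearly late.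

The energies come next. Energies are given in electronic energy at ωB97M-V/def2-TZVP//B3LYP-D3(BJ)/def2-SVP in the gas phase, unless something else is named, and a barrier is counted from the separated molecules. The overall balance of the step is a reaction energy in electronic energy between the separate, relaxed molecules of the two sides at ωB97M-V/def2-TZVP//B3LYP-D3(BJ)/def2-SVP in the gas phase that comes to -30.0 kcal/mol. Starting from the associated pair, the calculation gives a 9.0 kcal/mol barrier in electronic energy above the complex of the two partners at ωB97M-V/def2-TZVP//B3LYP-D3(BJ)/def2-SVP in the gas phase. The second reference point yields a 1.6 kcal/mol barrier in electronic energy above the separated molecules at ωB97M-V/def2-TZVP//B3LYP-D3(BJ)/def2-SVP in the gas phase. The blind forecast of 19.0 kcal/mol for the barrier in electronic energy above the separated molecules at ωB97M-V/def2-TZVP//B3LYP-D3(BJ)/def2-SVP in the gas phase came out 17.4 kcal/mol too high.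

The frontier orbitals offer a view of the two partners before any bond changes. The calculation places the HOMO of partner A at -7.4 eV at B3LYP-D3(BJ)/def2-SVP and the LUMO of partner B at -2.3 eV at B3LYP-D3(BJ)/def2-SVP. The gap from the HOMO of partner B to the LUMO of partner A at B3LYP-D3(BJ)/def2-SVP, 7.4 eV, is larger than the gap from the HOMO of partner A to the LUMO of partner B at B3LYP-D3(BJ)/def2-SVP, 5.0 eV.

The electrons can then be followed along the path. Bond orders are Wiberg bond orders in the IAO basis and charges are IAO charges, at B3LYP-D3(BJ)/def2-SVP. Partner A has given up 0.30 e of charge at the transition state, and partner B has taken up 0.30 e of charge at the transition state. On the boron, the path leads from B7 with a charge of -0.34 e at the reactant end of the path to B7 with a charge of -0.17 e at the transition state. For the hydrogen in transit from boron to carbon, it leads from H7 with a charge of -0.05 e at the reactant end of the path to H7 with a charge of 0.04 e at the transition state.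

The geometry begins at the boron. The optimised structures have B7-H7 measuring 1.23 Å at the reactant end of the path and B7-H7 measuring 1.37 Å at the transition state. The forecast of 1.38 Å for B7-H7 came out 0.01 Å too long, which counts as a hit. On the oxygen side, the path ends with H9-O6 measuring 0.97 Å at the product end of the path, and the saddle point has H9-O6 measuring 1.42 Å at the transition state. The forecast of 1.45 Å for H9-O6 came out 0.03 Å too long, which counts as a hit. At the carbon, the computed path has H7-C3 measuring 1.42 Å and then H7-C3 measuring 1.10 Å at the product end of the path. At the nitrogen, the structures show H9-N9 measuring 1.02 Å at the reactant end of the path and H9-N9 measuring 1.12 Å at the transition state.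

Bond orders describe the same saddle point in electronic terms. The bond order of H9-O6 at the transition state, 0.25, is smaller than that of H7-C3, 0.39, and the bond order of B7-H7 at the transition state, 0.52, is smaller than that of H9-N9, 0.64. Between the heavy atoms stand C3-O6 with a bond order of 1.40 at the transition state and B7-N9 with a bond order of 0.90.

There remains the question of how far each bond has come. B7-H7 stands at 46% of its change in bond order, and H7-C3 stands at 42% of its change in bond order. H9-O6 stands at 30% of its change in bond order, and H9-N9 stands at 28% of its change in bond order. B7-H7 is further along than H9-O6 at the transition state, and B7-H7 is further along than H9-N9 at the transition state. As for the shape of the path, the path runs in one stage, with a synchronicity of 0.86 at the transition state. On average the four forming and breaking bonds stand at 36% of their change in bond order at the transition state. The blind forecast that the transition state would be central does not hold: this is an early transition state.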